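The path starts at its reactant end, before any bond has started to change, with the single molecule on the left of this reaction: `Fc1cc(F)cc([C@:9]23O[C@H:3]([CH:1]=[CH:2]2)[C:8](C(F)(F)F)=[C:4]3C(F)(F)F)c1>>Fc1cc(F)cc(-[c:9]2o[cH:3][cH:1][cH:2]2)c1.FC(F)(F)[C:8]#[C:4]C(F)(F)F`. The step drawn here, read from left to right, is a retro-Diels-Alder loss of an alkyne from a 7-oxanorbornadiene to a furan.

What is joined to what in that molecule? Six carbon atoms form a ring of six, and one oxygen atom bridges two opposite corners of it. The two bridged carbons are C9 and C3. C9 is bonded to the oxygen, to C2 and to C4, while C3 is bonded to the oxygen, to C1 and to C8. Two links of two carbons therefore run between C9 and C3, and each of them holds a double bond: C2-C1 in the one, C8-C4 in the other.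

What does each reacting atom carry? C9 bears a phenyl ring with two fluorine atoms, each of them meta to the point of attachment. C3 bears a hydrogen atom. C4 and C8 each bear a trifluoromethyl group, so the double bond C8-C4 has one such group at each end. C4 stands next to the aryl-bearing C9, and C8 stands next to C3. C2 and C1 each bear a hydrogen atom.

Which bonds are lost? C9-C4 breaks and C3-C8 breaks. These are the two bonds that tie the pair C8 and C4 to the rest of the molecule. No new bond between separate atoms appears on the way to the products.

What becomes of the pair that leaves? C8-C4 rises to a triple bond, and the two carbons depart with their trifluoromethyl groups as the alkyne `FC(F)(F)C#CC(F)(F)F`.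

What becomes of the atoms left behind? C9-C2 rises to a double bond, C1-C3 rises to a double bond, and C2-C1 drops to a single bond. The oxygen stays bonded to C9 and to C3. The ring that remains holds four carbon atoms and one oxygen atom. This is the furan `Fc1cc(F)cc(-[c:9]2[cH:2][cH:1][cH:3]o2)c1`, with the difluorophenyl group still on C9 and hydrogen atoms on C3, C1 and C2.

How far a bond has come means the share that it has made of its change in Wiberg bond order between the path's two ends; energies are electronic, at B3LYP-D3(BJ)/def2-SVP, in the gas phase, counted from the minimum at the reactant end of the path. 28.8 kcal/mol is the barrier, +11.2 kcal/mol the reaction energy. At the saddle point C9-C4 measures 2.35 Å (bond order 0.27) and C3-C8 measures 2.02 Å (bond order 0.43).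

On the mean the two breaking bonds have come 62% of their way at the saddle point; the 90 steps of its class computed alike show a median of 60%, eight of ten between 59% and 62%: this step lies at the upper edge of that span, within a point of its end. Cut in two at their median reaction energy, +11.2 kcal/mol, these steps stand so: the less uphill half has its saddle points at a median of 60%, the other half at 61%: within a point of each other: in this class the two halves do not part; this step is of the less uphill half. Taken class by class, 87 classes computed alike: the classes' saddle points lie at a median of 27% in the third with the most downhill median reaction energies (-107.9 kcal/mol to -31.5 kcal/mol), 39% in the middle third, 51% in the third at the uphill end (-9.5 kcal/mol to +39.7 kcal/mol); this step's class, at +11.2 kcal/mol, belongs to the last third; for related steps textbooks know this direction, the more downhill the earlier the saddle point, as the Hammond postulate. Within 2 points of the median of this step's class: there lie eight of ten or more of its steps, and so much a next step of the class has to allow for. With the geometries unchanged, a better level, ωB97M-V/def2-TZVP, gives this step a barrier of 35.9 kcal/mol and a reaction energy of +17.4 kcal/mol. At ωB97M-V/def2-TZVP the median reaction energy for this step's class would be about +14 kcal/mol in place of +11.2 kcal/mol.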